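Start with the bonds that have to be made and broken in this reaction: `CCOC(=O)[C:5]1=[C:9](C(F)(F)F)[C@H:7]2CC[C@@H:1]1[C:3]2=[O:8]>>CCOC(=O)[C:5]1=[CH:1]CC[CH:7]=[C:9]1C(F)(F)F.[C-:3]#[O+:8]`. C7-C3 breaks and C1-C3 breaks. Which bonds form? Between atoms that start apart, no new bond is drawn. The bonds already in place change their order instead: C7-C9 rises to a double bond, C5-C1 rises to a double bond, and C9-C5 drops to a single bond. C3-O8, a double bond on the left, stands as a triple bond on the right.

What does the left side look like? A six-membered ring runs through C5, C9, C7, two methylene carbons and C1. The ester group stands on C5, the trifluoromethyl group stands on C9, and the carbonyl carbon C3 bridges C1 and C7. The step drawn here, read from left to right, is a cheletropic loss of carbon monoxide from a cyclic ketone to a diene.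

Now you want numbers, and a barrier is always a barrier at some level. The saddle point and the minima on both sides were optimised at B3LYP-D3(BJ)/def2-SVP, and every other level you meet here is a single point on those structures. Two questions stay open. How high is the barrier, and how far does the number differ from level to level?

Energies are given in electronic energy at B3LYP-D3(BJ)/def2-SVP in the gas phase, unless something else is named, and a barrier is counted from the reactant at its lowest located minimum. The step carries a barrier of 32.0 kcal/mol in electronic energy above the reactant at its lowest located minimum at B3LYP-D3(BJ)/def2-SVP in the gas phase. Between the two sides the calculation finds a 9.5 kcal/mol reaction energy in electronic energy between the separate, relaxed molecules of the two sides at B3LYP-D3(BJ)/def2-SVP in the gas phase.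

Keep the functional and swap the basis set: what comes out? The climb comes out as a barrier of 29.7 kcal/mol in electronic energy above the reactant at its lowest located minimum at B3LYP-D3(BJ)/def2-TZVP//B3LYP-D3(BJ)/def2-SVP in the gas phase. Going from B3LYP-D3(BJ)/def2-SVP to B3LYP-D3(BJ)/def2-TZVP//B3LYP-D3(BJ)/def2-SVP, in electronic energy in the gas phase, lowers the barrier, counted from the reactant at its lowest located minimum, by 2.3 kcal/mol. For the two sides you read a 4.0 kcal/mol reaction energy in electronic energy between the separate, relaxed molecules of the two sides at B3LYP-D3(BJ)/def2-TZVP//B3LYP-D3(BJ)/def2-SVP in the gas phase.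

Now take a second functional, with two basis sets to look at. You start from a barrier of 32.4 kcal/mol in electronic energy above the reactant at its lowest located minimum at M06-2X/6-31G(d)//B3LYP-D3(BJ)/def2-SVP in the gas phase. Going from B3LYP-D3(BJ)/def2-SVP to M06-2X/6-31G(d)//B3LYP-D3(BJ)/def2-SVP, in electronic energy in the gas phase, moves the barrier, counted from the reactant at its lowest located minimum, by 0.4 kcal/mol, which counts as about the same. The two sides come to a 6.9 kcal/mol reaction energy in electronic energy between the separate, relaxed molecules of the two sides at M06-2X/6-31G(d)//B3LYP-D3(BJ)/def2-SVP in the gas phase. With the other basis set you have a barrier of 31.8 kcal/mol in electronic energy above the reactant at its lowest located minimum at M06-2X/6-311+G(d,p)//B3LYP-D3(BJ)/def2-SVP in the gas phase. Going from B3LYP-D3(BJ)/def2-SVP to M06-2X/6-311+G(d,p)//B3LYP-D3(BJ)/def2-SVP, in electronic energy in the gas phase, moves the barrier, counted from the reactant at its lowest located minimum, by 0.1 kcal/mol, which counts as about the same. Its two sides come to a 3.9 kcal/mol reaction energy in electronic energy between the separate, relaxed molecules of the two sides at M06-2X/6-311+G(d,p)//B3LYP-D3(BJ)/def2-SVP in the gas phase.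

And the third functional? Here you find a barrier of 37.8 kcal/mol in electronic energy above the reactant at its lowest located minimum at ωB97X-D/6-311+G(d,p)//B3LYP-D3(BJ)/def2-SVP in the gas phase. Going from B3LYP-D3(BJ)/def2-SVP to ωB97X-D/6-311+G(d,p)//B3LYP-D3(BJ)/def2-SVP, in electronic energy in the gas phase, raises the barrier, counted from the reactant at its lowest located minimum, by 5.8 kcal/mol. The two sides give a 9.3 kcal/mol reaction energy in electronic energy between the separate, relaxed molecules of the two sides at ωB97X-D/6-311+G(d,p)//B3LYP-D3(BJ)/def2-SVP in the gas phase. Its second basis set brings a barrier of 37.7 kcal/mol in electronic energy above the reactant at its lowest located minimum at ωB97X-D/def2-TZVP//B3LYP-D3(BJ)/def2-SVP in the gas phase. Going from B3LYP-D3(BJ)/def2-SVP to ωB97X-D/def2-TZVP//B3LYP-D3(BJ)/def2-SVP, in electronic energy in the gas phase, raises the barrier, counted from the reactant at its lowest located minimum, by 5.8 kcal/mol. Last come the two sides once more, with an 8.6 kcal/mol reaction energy in electronic energy between the separate, relaxed molecules of the two sides at ωB97X-D/def2-TZVP//B3LYP-D3(BJ)/def2-SVP in the gas phase.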